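Look first at the amide `C=[CH:4][CH2:7][C:3](=[O:9])[NH:8]C`. C3 carries the carbonyl oxygen O9 and the nitrogen N8. N8 carries one hydrogen and a methyl group. C7 is a methylene carbon bonded to C3 and to C4, and C4 is the inner carbon of a vinyl group. You therefore have a carbonyl carbon with the nitrogen on one side and, one atom along on the other, the vinyl group.

Now the step as drawn: `C=[CH:4][CH2:7][C:3](=[O:9])[NH:8]C>>[O:9]=[C:3]=[CH2:7].C=[CH:4][NH:8]C`. What does it take? One bond forms, N8-C4, and two break, C7-C4 and N8-C3. C7-C3 rises to a double bond. What comes out? C3, C7 and O9 leave as `[O:9]=[C:3]=[CH2:7]`, and the vinyl group stands on N8 in `C=[CH:4][NH:8]C`. Every hydrogen in the equation stays on its atom.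

The saddle point and the minima on both sides were optimised at B3LYP-D3(BJ)/def2-SVP, in the gas phase. At that saddle point, four of the five labelled atoms form a ring, and a bond that changes only in its computed order, C3-O9, lies outside it. Every other level you meet today is a single point on those structures. Your questions are these. How high is the barrier at the geometry's own level? What do B3LYP/def2-SVP and ωB97M-V/def2-TZVP give? And how far does each of them stand from the geometry's own level?

Barriers are counted from the minimum at the reactant end of the path; unless something else is named they are given in electronic energy, in the gas phase, at B3LYP-D3(BJ)/def2-SVP. How high is it, then? The calculation finds an 89.0 kcal/mol barrier in electronic energy above the minimum at the reactant end of the path at B3LYP-D3(BJ)/def2-SVP in the gas phase. Take the next level, and the climb comes out as a 90.3 kcal/mol barrier in electronic energy above the minimum at the reactant end of the path at B3LYP/def2-SVP//B3LYP-D3(BJ)/def2-SVP in the gas phase. And the third level? Its single point brings a 90.2 kcal/mol barrier in electronic energy above the minimum at the reactant end of the path at ωB97M-V/def2-TZVP//B3LYP-D3(BJ)/def2-SVP in the gas phase.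

What about the two ends of the path? Start again from the geometry's own level, with a reaction energy of 34.2 kcal/mol in electronic energy between the minima at the two ends of the path at B3LYP-D3(BJ)/def2-SVP in the gas phase. Next comes a reaction energy of 33.9 kcal/mol in electronic energy between the minima at the two ends of the path at B3LYP/def2-SVP//B3LYP-D3(BJ)/def2-SVP in the gas phase. The third level brings a reaction energy of 33.9 kcal/mol in electronic energy between the minima at the two ends of the path at ωB97M-V/def2-TZVP//B3LYP-D3(BJ)/def2-SVP in the gas phase.

Back to the barrier, then, and to your last question: how far apart are the levels? Keep the same order as before. Set against B3LYP-D3(BJ)/def2-SVP, B3LYP/def2-SVP//B3LYP-D3(BJ)/def2-SVP raises the barrier, counted from the minimum at the reactant end of the path, by 1.3 kcal/mol, both in electronic energy in the gas phase. And for the third level, set against B3LYP-D3(BJ)/def2-SVP, ωB97M-V/def2-TZVP//B3LYP-D3(BJ)/def2-SVP raises the barrier, counted from the minimum at the reactant end of the path, by 1.2 kcal/mol, both in electronic energy in the gas phase.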